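We start at the board with the two partners as drawn, `CC/[C:5](C)=[S+:2]/[O-:3]` and `c1coc([C:4]#[CH:7])n1`. On the left, C5 carries an ethyl group and a methyl group and is double-bonded to S2; S2 bears the formal positive charge and is joined to O3, the atom with the formal negative charge. On the right, the triple bond runs from C4, which bears the oxazole ring, to C7, the terminal carbon with its hydrogen. That gives us two reacting ends on each partner: C5 and O3, C4 and C7. We can join them in two ways, and each closes a five-membered ring with S2 and O3 adjacent. One way, the substituted carbon at carbon path, forms C5-C4 and O3-C7: `CC/[C:5](C)=[S+:2]/[O-:3].c1coc([C:4]#[CH:7])n1>>CC[C@:5]1(C)[S:2][O:3][CH:7]=[C:4]1c1ncco1`. The other way, the substituted carbon at oxygen path, forms C5-C7 and O3-C4: `CC/[C:5](C)=[S+:2]/[O-:3].c1coc([C:4]#[CH:7])n1>>CC[C@:5]1(C)[S:2][O:3][C:4](c2ncco2)=[CH:7]1`. On either path C5-S2 drops to a single bond, and the triple bond between C4 and C7 becomes a double bond.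

What should we look for from the structures alone? The forecaster thought that C5 would carry much of the nucleophilic character of the dipole. It reasoned that the oxazole ring would withdraw density from the alkyne and leave C7 as the electrophilic end. The forecaster argued that the two alkyl groups on C5 would favour bonding to the unsubstituted C7 and that O3 would take C4. It expected the other pairing to bring those alkyl groups against the oxazole ring. The forecaster expected that the substituted carbon at oxygen path would have the lower barrier, and it guessed a definite size for the margin.

Unless something else is named, an energy here is an electronic energy at ωB97M-V/def2-TZVP on geometries from B3LYP-D3(BJ)/def2-SVP in the gas phase, and a barrier is counted from the separated molecules. On the ordering of the two paths, the blind forecast that the substituted carbon at oxygen path would have the lower barrier does not hold: the barrier in electronic energy above the separated molecules at ωB97M-V/def2-TZVP//B3LYP-D3(BJ)/def2-SVP in the gas phase on the substituted carbon at oxygen path, 23.2 kcal/mol, is higher than that on the substituted carbon at carbon path, 19.9 kcal/mol. The blind forecast of 3.0 kcal/mol for the gap by which the substituted carbon at oxygen path would lie below the other, both barriers taken in electronic energy above the separated molecules at ωB97M-V/def2-TZVP//B3LYP-D3(BJ)/def2-SVP in the gas phase, came out 6.3 kcal/mol too large.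

Now to the saddle points themselves, where the reacting atoms form a ring of five atoms on both paths. To follow the bonds and the atoms we need one convention: charges are IAO charges and bond orders are Wiberg bond orders in the IAO basis, at B3LYP-D3(BJ)/def2-SVP. In the optimised structures, the transition state is early in both paths. Take the path that joins C5 to C4. There, C5-C4 stands at 24% of its change in bond order at the transition state of the substituted carbon at carbon path, and O3-C7 stands at 36% of its change in bond order. Now the path that joins C5 to C7: C5-C7 stands at 43% of its change in bond order at the transition state of the substituted carbon at oxygen path, and O3-C4 stands at 16% of its change in bond order. Put as a sequence on this path, at the transition state of the substituted carbon at oxygen path, O3-C4 is less advanced than C5-C7.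

Where does that leave the two barriers? In the calculation, the barrier in electronic energy above the separated molecules at ωB97M-V/def2-TZVP//B3LYP-D3(BJ)/def2-SVP in the gas phase of the substituted carbon at carbon path lies 3.3 kcal/mol below that of the substituted carbon at oxygen path, and the substituted carbon at carbon path is favoured over the substituted carbon at oxygen path, of the paths computed. A second pair of barriers stands beside these: the barrier in electronic energy above the separated molecules at B3LYP-D3(BJ)/def2-SVP in the gas phase on the substituted carbon at oxygen path, 12.2 kcal/mol, is higher than that on the substituted carbon at carbon path, 8.8 kcal/mol. For the two finished rings, the calculation has it that the reaction energy in electronic energy between the separate, relaxed molecules of the two sides at ωB97M-V/def2-TZVP//B3LYP-D3(BJ)/def2-SVP in the gas phase on the substituted carbon at carbon path, -55.6 kcal/mol, is lower than that on the substituted carbon at oxygen path, -51.2 kcal/mol.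

One atom remains to compare, the oxygen that closes onto the alkyne on both paths. At the two saddle points, the charge on O3 at the transition state of the substituted carbon at carbon path, -0.66 e, is more positive than that at the transition state of the substituted carbon at oxygen path, -0.74 e. Does the charge on O3 at the transition state go along with the barrier here?

In this pair the lower barrier in electronic energy above the separated molecules at ωB97M-V/def2-TZVP//B3LYP-D3(BJ)/def2-SVP in the gas phase goes with the less negative charge on O3 at the transition state.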